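In `C[CH:6]=[C:2](O)O.C/[CH:4]=[N:1]/N>>C[CH:6]1[C:2](O)(O)[N:1](N)[CH:4]1C` the bonds to be made are C4-C6 and N1-C2. C2-C6 drops to a single bond, and C4-N1 drops to a single bond. Start with the two partners as drawn. `C[CH:6]=[C:2](O)O` has a carbon-carbon double bond between C6 and C2; C2 carries two hydroxyl groups, and C6 carries a methyl group and a hydrogen. `C/[CH:4]=[N:1]/N` has a carbon-nitrogen double bond between C4 and N1; C4 carries a methyl group and a hydrogen, and N1 carries an amino group.

Now pair up the ends of those two double bonds. C6 is joined to C4 and C2 is joined to N1, so a ring closes. The drawn product `C[CH:6]1[C:2](O)(O)[N:1](N)[CH:4]1C` is a ring of four atoms, three carbons and one nitrogen. C2 now has four single bonds, to N1, to C6 and to its two oxygens. N1 has three single bonds, to C2, to C4 and to the amino nitrogen. C4 and C6 each still carry their methyl group. For anyone planning a synthesis, this is a small ring built straight from two double bonds, and the drawing leaves several things open. Does the path run through in one go, or does it stop at an intermediate? Where on the path does the transition state lie, and how high is it? Where does each new bond reach its midpoint?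

Two conventions apply to everything below. Charges are IAO charges and bond orders are Wiberg bond orders in the IAO basis. The level is B3LYP-D3(BJ)/def2-SVP in the gas phase and the energies are given in electronic energy, unless something else is named; a barrier is counted from the complex of the two partners.

The shape of the path comes first: the path has a single stage. The place to begin is the gap between the two pairs of atoms that have to bond. In the calculation, at 25% of the stretch of the path in which the bonds change the electronic energy at B3LYP-D3(BJ)/def2-SVP in the gas phase is 57.2 kcal/mol above the complex of the two partners, with C4-C6 at 2.07 Å (bond order 0.24), N1-C2 at 2.38 Å (0.04).

Next, look at the top of the climb. The calculation has the reacting atoms in a ring of four atoms at the transition state. The transition state comes at 35% of the stretch of the path in which the bonds change, and judged by how far the bond changes have come, the transition state is early. The calculation gives a barrier in electronic energy above the complex of the two partners at B3LYP-D3(BJ)/def2-SVP in the gas phase that comes to 65.4 kcal/mol, alongside a barrier in electronic energy above the complex of the two partners at ωB97M-V/def2-TZVP//B3LYP-D3(BJ)/def2-SVP in the gas phase that comes to 62.0 kcal/mol. As for the midpoints, C4-C6 is half changed at 35% of the stretch of the path in which the bonds change, and N1-C2 is half changed at 50% of that stretch.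

Then look at the same two pairs of atoms once more, this time past the saddle point. There, at 99% of the stretch of the path in which the bonds change the electronic energy at B3LYP-D3(BJ)/def2-SVP in the gas phase is 9.6 kcal/mol above the complex of the two partners, with C4-C6 at 1.55 Å (bond order 0.97), N1-C2 at 1.62 Å (0.85). The point at 99% of that stretch is not the path's end: its energy stands 15.8 kcal/mol above the minimum at the product end of the path. The step has a -6.2 kcal/mol reaction energy in electronic energy between the minima at the two ends of the path at B3LYP-D3(BJ)/def2-SVP in the gas phase. For steps of this kind the more reliable ωB97M-V/def2-TZVP puts the reaction energy about 7 kcal/mol lower than B3LYP-D3(BJ)/def2-SVP does, which would make it about -13 kcal/mol for this step.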